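The groups at the reacting atoms can be read from the reaction as drawn: `[CH2:1]=[S+:3][O-:4].C[C:8](C)=[CH:2]c1ncco1>>C[C:8]1(C)[O:4][S:3][CH2:1][C@@H:2]1c1ncco1`. The step drawn here, read from left to right, is a 1,3-dipolar cycloaddition of a sulfine (a thiocarbonyl oxide) to an alkene. In the sulfine `[CH2:1]=[S+:3][O-:4]`, C1 is an unsubstituted methylene end, carrying two hydrogens beside its double bond to S3. S3 bears the formal positive charge, and O4, singly bonded to S3, bears the formal negative charge. The alkene `C[C:8](C)=[CH:2]c1ncco1` has three substituents on its double bond: C8 carries two methyl groups, and C2 carries one hydrogen and an oxazole ring. That ring is joined through its carbon between the ring nitrogen and the ring oxygen. The oxazole ring is drawn unchanged on both sides of the arrow. Two bonds form in this step. C1-C2 joins the methylene end of the sulfine to the alkene carbon that carries the oxazole ring. O4-C8 joins the oxygen of the sulfine to the alkene carbon that carries the two methyl groups. C1-S3 drops to a single bond, and C2-C8 drops to a single bond. S3-O4 is drawn as a single bond on both sides of the arrow. At the saddle point the reacting atoms form a ring of five atoms, and the transition state is endo. The product `C[C:8]1(C)[O:4][S:3][CH2:1][C@@H:2]1c1ncco1` has a new saturated five-membered ring made up of C1, C2, C8, O4 and S3, and it bears no formal charges; C2 is a stereocentre in it, with the oxazole ring and one hydrogen. Counted from the separated molecules: electronic energies, gas phase, geometries from B3LYP-D3(BJ)/def2-SVP throughout. At M06-2X/def2-TZVP this step's barrier is 18.3 kcal/mol, at ωB97M-V/def2-TZVP 18.3 kcal/mol: a move by 0.0 kcal/mol. The class's own record, 423 steps computed alike: a median move of +0.3 kcal/mol, eight of ten from -0.3 kcal/mol to +0.8 kcal/mol: this step lies inside that span. The class's median move, +0.3 kcal/mol, is small: what counts on a next step of this class computed alike is the allowance: the barrier at M06-2X/def2-TZVP with the median added came within 0.6 kcal/mol of the barrier at ωB97M-V/def2-TZVP in eight of ten or more of these steps. On this step itself 18.3 kcal/mol with the median added gives 18.6 kcal/mol, 0.3 kcal/mol from the 18.3 kcal/mol at ωB97M-V/def2-TZVP: within that allowance.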